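A cyclobutyl ring and one hydrogen sit on the carbon of the sulfine, and a bromine and a methyl group sit on the two ends of the alkyne: the reaction as drawn is `C1CC(/[CH:2]=[S+:3]/[O-:1])C1.C[C:6]#[C:5]Br>>C[C:6]1=[C:5](Br)[C@H:2](C2CCC2)[S:3][O:1]1`. The step drawn here, read from left to right, is a 1,3-dipolar cycloaddition of a sulfine (a thiocarbonyl oxide) to an alkyne.

In the sulfine, `[O-:1]/[S+:3]=[CH:2]/C1CCC1`, C2 carries the hydrogen and the cyclobutyl ring and is doubly bonded to S3, and S3 in turn carries O1. The drawing places a formal positive charge on S3 and a formal negative charge on O1. C2, S3 and O1 are the three-atom unit of the step. The alkyne, `C[C:6]#[C:5]Br`, has a triple bond between C5 and C6, with the bromine on C5 and the methyl group on C6. Neither alkyne carbon bears a hydrogen. The two ends of the alkyne differ, and the drawing commits the step to one orientation: C2 meets the bromine-bearing C5, and O1 meets the methyl-bearing C6.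

Two bonds form, C2-C5 and O1-C6. C2-S3 drops to a single bond, and C5-C6 drops to a double bond. At the transition state the reacting atoms form a ring of five atoms.

The product, `C[C:6]1=[C:5](Br)[C@H:2](C2CCC2)[S:3][O:1]1`, contains a new five-membered ring made up of O1, S3, C2, C5 and C6. C2 now bears the hydrogen, the cyclobutyl ring, S3 and C5, and it is drawn as a stereocentre with a defined configuration. S3 and O1 carry no formal charges. The cyclobutyl ring, the methyl group and the bromine take part in none of the listed bond changes.

Both barriers are electronic energies in the gas phase, counted from the separated molecules, on geometries from B3LYP-D3(BJ)/def2-SVP. At M06-2X/def2-TZVP this step's barrier is 21.7 kcal/mol, at ωB97M-V/def2-TZVP 20.4 kcal/mol: a move by -1.3 kcal/mol. The class's own record, 511 steps computed alike: a median move of -0.5 kcal/mol, eight of ten from -1.1 kcal/mol to +0.2 kcal/mol: this step lies under the lower end of that span. A small median move, -0.5 kcal/mol: on a next step of this class computed alike allow for 0.7 kcal/mol around the barrier at M06-2X/def2-TZVP with the median added: so near the sum came to the barrier at ωB97M-V/def2-TZVP in eight of ten or more of these steps. For this step the sum did not come within the allowance: 21.2 kcal/mol, 0.8 kcal/mol from its barrier at ωB97M-V/def2-TZVP.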